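`N#Cc1ccc([C:8]2([C:7](=O)[N:3]=[N+:9]=[N-:2])CC2)cc1`

Which bonds change in this step, how high is its barrier, and how does that barrier stand among the barriers of its class?

The carbonyl carbon C7 carries the azide chain N3, N9, N2 and is bonded to C8, a quaternary carbon of a three-membered ring that also carries a benzene ring with a cyano group para to it: `N#Cc1ccc([C:8]2([C:7](=O)[N:3]=[N+:9]=[N-:2])CC2)cc1>>N#Cc1ccc([C:8]2([N:3]=[C:7]=O)CC2)cc1.[N:9]#[N:2]`. As drawn, from left to right, this step is a Curtius rearrangement.

The reactant is a single molecule, an acyl azide. C7 has three neighbours: the carbonyl oxygen, C8 and N3. N3 is joined to C7 by a single bond and to N9 by a double bond. The azide chain is drawn with a formal positive charge on its central atom N9 and a formal negative charge on its terminal atom N2. C8 bears no hydrogen: its four neighbours are C7, an aromatic carbon and the two methylene carbons of the ring.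

Two bonds break: C8-C7 and N3-N9. One bond forms: C8-N3. C7-N3 rises to a double bond, and N9-N2 becomes a triple bond. The organic product is an isocyanate: C8 now bears N3 in place of C7, and C7 stands between N3 and its oxygen with a double bond to each. The other product is dinitrogen, made of N9 and N2 and free of formal charge. The three-membered ring, the benzene ring and the cyano group stand as drawn on both sides.

Electronic energies in the gas phase, barriers from the reactant at its lowest located minimum; both levels on geometries from B3LYP-D3(BJ)/def2-SVP. From B3LYP-D3(BJ)/def2-SVP to B3LYP-D3(BJ)/def2-TZVP this step's barrier goes from 38.3 kcal/mol to 32.7 kcal/mol: by -5.6 kcal/mol. Of its class 203 steps are computed alike: for them that move has a median of -5.7 kcal/mol, and eight of ten lie between -6.8 kcal/mol and -5.2 kcal/mol: this step lies inside that span. Add the class's median to a barrier at B3LYP-D3(BJ)/def2-SVP: in eight of ten or more of these steps the sum lay within 1.1 kcal/mol of the barrier at B3LYP-D3(BJ)/def2-TZVP; on a next step of the class allow for as much. On this step itself 38.3 kcal/mol with the median added gives 32.6 kcal/mol, 0.1 kcal/mol from the 32.7 kcal/mol at B3LYP-D3(BJ)/def2-TZVP: within that allowance.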